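The forecaster could see the two structures, the bonds that change, the level, the medium and what was asked. It could see no number of the calculation: no energy, no length, no bond order. I start where it started, with the drawing: `[N-:1]=[N+:2]=[O:7].COC(=O)C[C:4]#[CH:5]>>COC(=O)C[c:4]1[o:7][n:2][n:1][cH:5]1`.

As drawn, from left to right, this step is a 1,3-dipolar cycloaddition of nitrous oxide to an alkyne.

Partner A is `[N-:1]=[N+:2]=[O:7]`, which bears N1, N2 and O7, and partner B is `[CH:5]#[C:4]CC(=O)OC`, which bears C4 and C5.

Reading the drawing first. Partner A is a chain of three atoms, N1, N2 and O7, with the formal minus charge on N1 and the formal plus charge on N2. Partner B has its triple bond between C4 and C5. C5 is the terminal carbon and carries a hydrogen, while C4 carries a methylene that leads to the ester group. Two bonds form, O7-C4 and N1-C5. Closing them gives a five-membered ring that runs C4, O7, N2, N1, C5 and back to C4, with the methylene and ester group still on C4 and the hydrogen still on C5.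

Now the forecast, starting with the barrier. The forecaster reasoned that nitrous oxide was a poor, rather inert dipole. It reasoned that the frontier orbitals of the dipole should sit far from those of a simple alkyne. The forecaster thought that the frame of the dipole would have to bend and that much of its bonding would have to be reorganized. In the forecaster's view all of that should push the barrier up. The forecaster expected the ester group on its methylene to do next to nothing for the barrier. It then guessed a single figure for the climb from the complex of the two partners.

The forecaster guessed a length for each forming bond as well. For N1-C5 it pictured a strong orbital interaction at an open terminal carbon. For O7-C4 it pictured oxygen as the harder, less polarizable end, meeting a carbon that carries the substituent. The forecaster pictured both partners already bent and both new bonds still long. It concluded that the transition state should be central.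

Now the calculation, and first its terms. Unless the sentence names something else, read every energy as electronic energy with zero-point energy at ωB97M-V/def2-TZVP on geometries from B3LYP-D3(BJ)/def2-SVP in the gas phase and every barrier as measured from the complex of the two partners.

The path runs in one stage. For the climb itself, the calculation gives a barrier of 32.3 kcal/mol above the complex of the two partners, in electronic energy with zero-point energy at ωB97M-V/def2-TZVP//B3LYP-D3(BJ)/def2-SVP in the gas phase. The blind forecast of 26.0 kcal/mol for the barrier in electronic energy with zero-point energy above the complex of the two partners at ωB97M-V/def2-TZVP//B3LYP-D3(BJ)/def2-SVP in the gas phase lies 6.3 kcal/mol under the calculated value.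

Over the full path it has a reaction energy that comes to -39.1 kcal/mol between the minima at the two ends of the path, in electronic energy with zero-point energy at ωB97M-V/def2-TZVP//B3LYP-D3(BJ)/def2-SVP in the gas phase.

Next comes the geometry of the two new bonds. The optimised structure has N1-C5 at 2.01 Å at the transition state. The forecast of 2.05 Å for N1-C5 is 0.04 Å longer than the calculated value and counts as a hit.

The other new bond shows O7-C4 at 2.18 Å. The forecast of 2.35 Å for O7-C4 is 0.17 Å longer than the calculated value.

For scale, the ring in the product has N1-C5 at 1.37 Å at the product end of the path and O7-C4 at 1.33 Å.

Then the frontier orbitals of the separate partners. Partner A has the HOMO of partner A at -9.4 eV at B3LYP-D3(BJ)/def2-SVP and the LUMO of partner A at -0.5 eV at B3LYP-D3(BJ)/def2-SVP. Partner B has the HOMO of partner B at -7.3 eV at B3LYP-D3(BJ)/def2-SVP and the LUMO of partner B at 0.0 eV at B3LYP-D3(BJ)/def2-SVP. Across the two partners, the gap from the HOMO of partner A to the LUMO of partner B at B3LYP-D3(BJ)/def2-SVP, 9.4 eV, is larger than the gap from the HOMO of partner B to the LUMO of partner A at B3LYP-D3(BJ)/def2-SVP, 6.8 eV.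

Last come charges and bond orders, which need their own convention. Charges are IAO charges and bond orders are Wiberg bond orders in the IAO basis, at B3LYP-D3(BJ)/def2-SVP.

On the charge of each partner, partner A has taken up 0.11 e of charge at the transition state, and partner B has given up 0.11 e of charge at the transition state.

Inside partner A the calculation has a bond order of 1.43 for O7-N2 at the transition state and a bond order of 2.12 for N2-N1. Inside partner B the triple bond stands at a bond order of 2.48 for C4-C5. Between the partners, the bond order of O7-C4 at the transition state, 0.26, is smaller than that of N1-C5, 0.39.

Put as progress along the path, O7-C4 has made 22% of its change in bond order at the transition state, and N1-C5 has made 31% of its change in bond order. On average the two forming bonds stand at 26% of their change in bond order.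

On where the saddle point sits along the path, the blind forecast that the transition state would be central does not hold: the saddle point is early.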